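What sits on the reacting atoms as drawn? Take the 4-pyridyl member: `C[C:6]1=[CH:2][CH2:4][C:3](c2ccncc2)=[CH:8][CH2:5]1>>C[c:6]1[cH:2][cH:4][c:3](-c2ccncc2)[cH:8][cH:5]1.[H][H]`. The bonds H4-C4 and C5-H5 break and H4-H5 forms. C4 and C5 carry hydrogens and no other group. The group that varies stands on C3, next to C4, and the methyl group stands on C6, next to C5. The 3-furyl member, `C[C:6]1=[CH:2][CH2:4][C:3](c2ccoc2)=[CH:8][CH2:5]1`, carries a 3-furyl ring on C3 and differs in nothing else.

What should this change on C3 do? The forecaster reasoned that the furyl ring would donate density into the diene and that the pyridyl ring would draw density from C3. It expected the withdrawing ring to ease the departure of the hydrogen on C4. The forecaster judged that the group would be remote from both breaking bonds, a mistake since it stands on the carbon next to C4, and that the step would have little polar character. It expected the two barriers to come out the same with a tiny gap favouring the 4-pyridyl member.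

Unless something else is named, an energy here is an electronic energy at ωB97M-V/def2-TZVP on geometries from B3LYP-D3(BJ)/def2-SVP in the gas phase, and a barrier is counted from the minimum at the reactant end of the path. The blind forecast that the two barriers would come out about the same does not hold: the barrier in electronic energy above the minimum at the reactant end of the path at ωB97M-V/def2-TZVP//B3LYP-D3(BJ)/def2-SVP in the gas phase for the 4-pyridyl member, 50.1 kcal/mol, is lower than that for the 3-furyl member, 51.2 kcal/mol. On the size of the gap, the blind forecast of 0.4 kcal/mol for the gap between the two barriers in electronic energy above the minimum at the reactant end of the path at ωB97M-V/def2-TZVP//B3LYP-D3(BJ)/def2-SVP in the gas phase came out 0.7 kcal/mol too small. Set member against member, the barrier in electronic energy above the minimum at the reactant end of the path at ωB97M-V/def2-TZVP//B3LYP-D3(BJ)/def2-SVP in the gas phase of the 3-furyl member lies 1.1 kcal/mol above that of the 4-pyridyl member.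

What has to be known about each transition state? The bond to ask about next is H4-C4 at C4, beside the group, and then C5-H5. H4-C4 at the transition state of the 4-pyridyl member, 1.50 Å, and C5-H5, 1.51 Å, are about the same. H4-C4 at the transition state of the 3-furyl member, 1.50 Å, and C5-H5, 1.51 Å, are about the same.

Lengths alone leave open how far each bond has come, and that needs a definition. By bond order is meant the Wiberg bond order in the IAO basis, by charge the IAO charge, at B3LYP-D3(BJ)/def2-SVP. C5-H5 and H4-C4 are about equally far along at the transition state of the 4-pyridyl member, and at the transition state of the 3-furyl member, C5-H5 and H4-C4 are about equally far along.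

Where on the path does the saddle point lie? The transition state is central in both members.

What of the forming H4-H5 bond and the atoms that carry the change? The two members are about the same in the H4-H5 distance, the H4-C4 distance, the C5-H5 distance, the charge on H4, the charge on C4, the charge on C5 and the charge on H5, all at the transition state.

Where does the step end? The reaction energy in electronic energy between the minima at the two ends of the path at ωB97M-V/def2-TZVP//B3LYP-D3(BJ)/def2-SVP in the gas phase for the 3-furyl member, 2.4 kcal/mol, is higher than that for the 4-pyridyl member, 0.8 kcal/mol.

And how far does all this hang on the level? The calculation also has a barrier for the 4-pyridyl member of 46.4 kcal/mol in electronic energy above the minimum at the reactant end of the path at B3LYP-D3(BJ)/def2-SVP in the gas phase. Beside it stands a barrier for the 3-furyl member of 47.4 kcal/mol in electronic energy above the minimum at the reactant end of the path at B3LYP-D3(BJ)/def2-SVP in the gas phase.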